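Start with the drawing, and look at which groups sit on the reacting atoms: `C=[C:5]1[O:3][C:6](=O)[C@:4]1(C)c1cccnc1>>C=[C:5]=[O:3].C[C:4](c1cccnc1)=[C:6]=O`. As drawn, from left to right, this step is a [2+2] cycloreversion of a 4-alkylidene beta-lactone to two ketenes. What do you see on the left? The single reactant, `C=[C:5]1[O:3][C:6](=O)[C@:4]1(C)c1cccnc1`, holds a four-membered ring of three carbons and one oxygen. Follow it by the labels: C4 is bonded to C5 and C6, C5 to O3, and O3 to C6. What sits on those atoms? C4 carries a methyl group and a pyridine ring, joined through the carbon meta to the ring nitrogen, and as drawn C4 is a stereocentre. C5 carries an exocyclic methylene group, and C6 a carbonyl oxygen. And on the right? You have two separate molecules. In the parent ketene, `C=[C:5]=[O:3]`, C5 stands between the methylene carbon and O3. In the other ketene, `C[C:4](=[C:6]=O)c1cccnc1`, C6 stands between C4 and the carbonyl oxygen, and C4 bears the methyl group and the pyridine ring. Which bonds are gone? C4-C5 breaks and C6-O3 breaks, at opposite edges of the ring. What is new? O3-C5 rises to a double bond, and C4-C6 rises to a double bond. On the right, C4 has three neighbours, and its stereocentre is gone. The comparison is of electronic energies in the gas phase; only the level of the energy changes: the geometries are those of B3LYP-D3(BJ)/def2-SVP; a reaction energy is the difference between the separate, relaxed molecules of the two sides. At M06-2X/def2-TZVP this step's reaction energy is 24.6 kcal/mol; at ωB97M-V/def2-TZVP it is 27.4 kcal/mol; the shift is +2.8 kcal/mol. Within the class, over 54 counted steps, the same change of level shifts the reaction energy by +1.3 kcal/mol in the median, by +0.9 kcal/mol to +2.4 kcal/mol in eight of ten; among those counted, this step lies over that span. On a further step of the class, add 1.3 kcal/mol to the value at M06-2X/def2-TZVP, and the result estimates its reaction energy at ωB97M-V/def2-TZVP, usually to within 1.1 kcal/mol, that span's farthest reach from its median; that margin is on the change of level alone. For this step the rule yields 24.6 kcal/mol plus 1.3 kcal/mol, that is 25.9 kcal/mol, where ωB97M-V/def2-TZVP gives 27.4 kcal/mol, a gap of 1.5 kcal/mol, outside the margin.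

How often such an estimate holds was counted on some computed cases of the class; for further cases it may hold less often.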